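Two bonds have to break in `CN(C)C(=O)[C@@:1]1(C)[CH2:7][N:9]1[N:8]=O>>CN(C)C(=O)[C:1](C)=[CH2:7].O=[N+:8]=[N-:9]`: C1-N9 and C7-N9, the two bonds that tie N9 into the ring. C1-C7, a single bond on the left, rises to a double bond, and N9-N8 rises to a double bond as well. Both pairs of atoms are already joined on the left, and nothing has to be made between atoms that stand apart.

What do the two sides hold? The left side is a three-membered ring of C1, C7 and N9. C1 carries a methyl group and the dimethylamide group, C7 is a methylene end, and N9 bears the nitroso group through N8. The right side holds the alkene `[CH2:7]=[C:1](C)C(=O)N(C)C`, with C1 and C7 as the ends of its double bond, and the separate molecule `[N-]=[N+]=O`. As drawn, from left to right, this step is a cheletropic loss of nitrous oxide from an N-nitrosoaziridine.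

Where do the structures of this step come from? The saddle point and the minima on both sides were optimised at B3LYP-D3(BJ)/def2-SVP in gas phase, and every other level named below is a single point on those geometries.

What does going to another level do to the barrier of this one saddle point? Energies are given in electronic energy at B3LYP-D3(BJ)/def2-SVP in the gas phase, unless something else is named, and a barrier is counted from the reactant at its lowest located minimum. Start with one functional on two basis sets, one at a time. In electronic energy in the gas phase, the change from B3LYP-D3(BJ)/def2-SVP to M06-2X/6-311+G(d,p)//B3LYP-D3(BJ)/def2-SVP raises the barrier, counted from the reactant at its lowest located minimum, by 4.3 kcal/mol. The next level keeps that functional and changes the basis set: in electronic energy in the gas phase, the change from B3LYP-D3(BJ)/def2-SVP to M06-2X/6-31G(d)//B3LYP-D3(BJ)/def2-SVP raises the barrier, counted from the reactant at its lowest located minimum, by 5.1 kcal/mol. Another functional comes next, on the basis set of the geometry's own level: in electronic energy in the gas phase, the change from B3LYP-D3(BJ)/def2-SVP to PBE0-D3(BJ)/def2-SVP//B3LYP-D3(BJ)/def2-SVP raises the barrier, counted from the reactant at its lowest located minimum, by 4.6 kcal/mol. Then comes a further functional on that same basis set: in electronic energy in the gas phase, the change from B3LYP-D3(BJ)/def2-SVP to ωB97X-D/def2-SVP//B3LYP-D3(BJ)/def2-SVP raises the barrier, counted from the reactant at its lowest located minimum, by 7.2 kcal/mol. The last level keeps it and changes the basis set: in electronic energy in the gas phase, the change from B3LYP-D3(BJ)/def2-SVP to ωB97X-D/def2-TZVP//B3LYP-D3(BJ)/def2-SVP raises the barrier, counted from the reactant at its lowest located minimum, by 3.2 kcal/mol.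

How high is the barrier itself at each level? Taken in the same order, with the geometry's own level at the head, the barrier in electronic energy above the reactant at its lowest located minimum in the gas phase, always with the saddle point and the minima on both sides as optimised at B3LYP-D3(BJ)/def2-SVP, comes to 25.2 kcal/mol at B3LYP-D3(BJ)/def2-SVP, 29.5 kcal/mol at M06-2X/6-311+G(d,p), 30.3 kcal/mol at M06-2X/6-31G(d), 29.8 kcal/mol at PBE0-D3(BJ)/def2-SVP, 32.4 kcal/mol at ωB97X-D/def2-SVP and 28.4 kcal/mol at ωB97X-D/def2-TZVP.

What energy separates the two sides of the step? The step shows a reaction energy in electronic energy between the separate, relaxed molecules of the two sides at B3LYP-D3(BJ)/def2-SVP in the gas phase that comes to -21.6 kcal/mol. The single points run in the same order, opening with a reaction energy in electronic energy between the separate, relaxed molecules of the two sides at M06-2X/6-311+G(d,p)//B3LYP-D3(BJ)/def2-SVP in the gas phase that comes to -16.7 kcal/mol and a reaction energy in electronic energy between the separate, relaxed molecules of the two sides at M06-2X/6-31G(d)//B3LYP-D3(BJ)/def2-SVP in the gas phase that comes to -14.4 kcal/mol. After these stand a reaction energy in electronic energy between the separate, relaxed molecules of the two sides at PBE0-D3(BJ)/def2-SVP//B3LYP-D3(BJ)/def2-SVP in the gas phase that comes to -15.6 kcal/mol and a reaction energy in electronic energy between the separate, relaxed molecules of the two sides at ωB97X-D/def2-SVP//B3LYP-D3(BJ)/def2-SVP in the gas phase that comes to -16.3 kcal/mol. Last comes a reaction energy in electronic energy between the separate, relaxed molecules of the two sides at ωB97X-D/def2-TZVP//B3LYP-D3(BJ)/def2-SVP in the gas phase that comes to -23.3 kcal/mol.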